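Start with the groups at the reacting atoms, which you can read off this reaction: `O=[S:7]1(=O)[CH2:3][CH:4]=[C:8](F)[C@H:6]1c1ccccc1>>O=[S:7]=O.F/[C:8]([CH:4]=[CH2:3])=[CH:6]/c1ccccc1`. The step drawn here, read from left to right, is a cheletropic loss of sulfur dioxide from a 3-sulfolene to a diene. What do you have on the left? A five-membered ring with a sulfonyl group in it and one double bond. S7 carries two oxygens and is bonded to two ring carbons. Which two? C3 is a methylene carbon, and C6 carries a phenyl group and one hydrogen. C6 is also a stereocentre as drawn. Next to C6 stands C8, which carries the fluorine, and C8 is double-bonded to C4, a carbon with one hydrogen. And on the right? You have two separate molecules: sulfur dioxide, which holds S7 and its two oxygens, and an open-chain fluorinated diene with a phenyl group at one end and a methylene end at the other. What is gone? C3-S7 breaks, and C6-S7 breaks. What is new on the product side? C3-C4 rises to a double bond, and C8-C6 rises to a double bond. Meanwhile, C4-C8 drops to a single bond. Reaction energies are differences between the separate, relaxed molecules of the two sides; electronic energies in the gas phase are used throughout; the geometries come from B3LYP-D3(BJ)/def2-SVP and stay the same at both levels. At M06-2X/def2-TZVP this step's reaction energy is 11.6 kcal/mol; at ωB97M-V/def2-TZVP it is 13.2 kcal/mol: a shift of +1.6 kcal/mol. Among the 493 steps counted for this class, the median shift is +0.8 kcal/mol and eight of ten fall between +0.4 kcal/mol and +1.5 kcal/mol; among those counted, this step lies over that span. Given a further step of the class, add 0.8 kcal/mol to the value at M06-2X/def2-TZVP, and the result estimates its reaction energy at ωB97M-V/def2-TZVP, allowing 0.7 kcal/mol, as far as that span reaches from the median; it is the shift's spread that the margin measures: how near either level comes to the true value is another matter. On this step: 11.6 kcal/mol plus 0.8 kcal/mol gives 12.4 kcal/mol; at ωB97M-V/def2-TZVP the calculation gives 13.2 kcal/mol; the difference, 0.8 kcal/mol, is outside the margin.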